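The bonds at stake can be read from the labels of `CN(C)C(=O)[C:2]1=[C:4](Cl)[CH2:6][O:7][C:8](=O)[CH2:3]1>>CN(C)C(=O)[C:2]([C:4](Cl)=[CH2:6])=[CH2:3].O=[C:8]=[O:7]`. C3-C8 and C6-O7 break, and no new bond forms between atoms that were apart. C3-C2 rises to a double bond, C4-C6 rises to a double bond, and O7-C8 rises to a double bond. C2-C4 drops to a single bond. The reactant is a ring of six atoms. The step opens it into two molecules, `C=C(Cl)C(=C)C(=O)N(C)C` and `O=C=O`. The step drawn here, read from left to right, is a retro-hetero-Diels-Alder loss of carbon dioxide from a 3,6-dihydro-2-pyranone to a diene.

What has to be known here? How high is the saddle point between these two ends? Is that height one number, or several numbers for one and the same saddle point? And where do the two ends stand relative to each other?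

Before any height can be named, the convention has to be fixed: what follows is electronic energy at ωB97M-V/def2-TZVP on geometries from B3LYP-D3(BJ)/def2-SVP in the gas phase wherever nothing else is named, with each barrier counted from the reactant at its lowest located minimum. On that footing the saddle point stands at a barrier of 50.3 kcal/mol in electronic energy above the reactant at its lowest located minimum at ωB97M-V/def2-TZVP//B3LYP-D3(BJ)/def2-SVP in the gas phase. A sceptic asks next what bare electronic energy leaves out. Zero-point energy is the vibrational energy that a molecule keeps even in its ground state. With this term included, the calculation arrives at a barrier of 47.5 kcal/mol in electronic energy with zero-point energy above the reactant at its lowest located minimum at ωB97M-V/def2-TZVP//B3LYP-D3(BJ)/def2-SVP in the gas phase. The shift can be checked on the geometry method as well: going from electronic energy to electronic energy with zero-point energy at B3LYP-D3(BJ)/def2-SVP in the gas phase lowers the barrier, counted from the reactant at its lowest located minimum, by 2.8 kcal/mol.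

What do the thermal terms do to the same saddle point? Enthalpy brings a barrier of 47.6 kcal/mol in enthalpy above the reactant at its lowest located minimum at ωB97M-V/def2-TZVP//B3LYP-D3(BJ)/def2-SVP in the gas phase. On the geometry method, going from electronic energy to enthalpy at B3LYP-D3(BJ)/def2-SVP in the gas phase lowers the barrier, counted from the reactant at its lowest located minimum, by 2.7 kcal/mol.

Free energy comes in several forms, and these have to be kept apart. The harmonic treatment places the saddle point at a barrier of 47.7 kcal/mol in free energy (harmonic, 1 atm) above the reactant at its lowest located minimum at ωB97M-V/def2-TZVP//B3LYP-D3(BJ)/def2-SVP in the gas phase. Its shift stands beside it: going from electronic energy to free energy (harmonic, 1 atm) at B3LYP-D3(BJ)/def2-SVP in the gas phase lowers the barrier, counted from the reactant at its lowest located minimum, by 2.6 kcal/mol.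

Does the treatment of the low modes change the figure? With the low modes after Grimme, the saddle point lies at a barrier of 47.6 kcal/mol in free energy (low modes after Grimme, 1 atm) above the reactant at its lowest located minimum at ωB97M-V/def2-TZVP//B3LYP-D3(BJ)/def2-SVP in the gas phase. Here too the shift can be read: going from electronic energy to free energy (low modes after Grimme, 1 atm) at B3LYP-D3(BJ)/def2-SVP in the gas phase lowers the barrier, counted from the reactant at its lowest located minimum, by 2.7 kcal/mol.

Does the standard state change it? The harmonic treatment then has a barrier of 47.7 kcal/mol in free energy (harmonic, 1 M) above the reactant at its lowest located minimum at ωB97M-V/def2-TZVP//B3LYP-D3(BJ)/def2-SVP in the gas phase. The treatment after Grimme has a barrier of 47.6 kcal/mol in free energy (low modes after Grimme, 1 M) above the reactant at its lowest located minimum at ωB97M-V/def2-TZVP//B3LYP-D3(BJ)/def2-SVP in the gas phase.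

Where does the step lead, once the saddle point is passed? The step ends with a reaction energy of -0.5 kcal/mol in electronic energy between the minima at the two ends of the path at ωB97M-V/def2-TZVP//B3LYP-D3(BJ)/def2-SVP in the gas phase. The geometry method returns a reaction energy of -0.8 kcal/mol in electronic energy between the minima at the two ends of the path at B3LYP-D3(BJ)/def2-SVP in the gas phase.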